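We start where the forecaster started: it could see the structures, the bonds that change, the level and the medium, and it could see no number from the calculation. So let us put on the board what it had. The step in front of us is `CC(C)O[C@H]1C[C@:3]2(C)[N:4]=[N:6][C@H:7]1[N:5]=[N:2]2>>CC(C)O[C@H]1C[C:3](C)=[N:4][N:6]=[CH:7]1.[N:5]#[N:2]`.

As drawn, from left to right, this step is a retro-Diels-Alder loss of dinitrogen from the bicyclic adduct of an azine and an alkene.

Let us read the reactant slowly. C3 and C7 are the two bridgeheads of the bicycle. Three bridges run between them: the nitrogen pair N4 and N6, the nitrogen pair N2 and N5, and a two-carbon bridge made of a methylene and the carbon that bears the isopropoxy group. C3 carries a methyl group. C7 carries a hydrogen and stands next to the isopropoxy-bearing carbon. Two bonds break, C3-N2 and N5-C7, and the pair N2 and N5 leaves as dinitrogen. In that fragment N2-N5 rises to a triple bond. In the ring that remains, C3-N4 rises to a double bond, C7-N6 rises to a double bond, and N6-N4 drops to a single bond. The product ring has six atoms, and no bond forms between atoms that were unconnected.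

Now we follow the forecaster's reasoning. The forecaster reasoned that trading a bicyclic skeleton with two weak carbon-nitrogen single bonds for a relaxed ring and a dinitrogen molecule would give an enormous driving force. The forecaster concluded that the transition state would therefore come early. The forecaster assumed that adducts of this kind would shed dinitrogen readily. The forecaster inferred its figure for the barrier from that assumption. Then it looked at the unsymmetrical substitution. The forecaster argued that the methyl group on C3 would stabilise developing positive character and the emerging double bond at C3. The forecaster thought that the ether oxygen would exert a weaker pull in the other direction. It expected C3-N2 to be slightly longer at the transition state than N5-C7. It expected both bonds to be only moderately stretched.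

Now we open the calculation, and we take the shape of the path to begin with. The path runs in one stage, and the saddle point carries a single imaginary frequency of 522i cm-1.

Next come the energies. The level is M06-2X/def2-TZVP//B3LYP-D3(BJ)/def2-SVP in the gas phase and the energies are given in electronic energy, unless something else is named; a barrier is counted from the minimum at the reactant end of the path. Across the whole step we get a -39.3 kcal/mol reaction energy in electronic energy between the minima at the two ends of the path at M06-2X/def2-TZVP//B3LYP-D3(BJ)/def2-SVP in the gas phase.

What do the surroundings do to the climb? Going from the gas phase to the SMD (solvation model based on density) continuum model of acetonitrile at B3LYP-D3(BJ)/def2-SVP, in electronic energy, moves the barrier, counted from the reactant at its lowest located minimum, by 0.1 kcal/mol, which counts as about the same. Going from the gas phase to the SMD (solvation model based on density) continuum model of toluene at B3LYP-D3(BJ)/def2-SVP, in electronic energy, moves the barrier, counted from the reactant at its lowest located minimum, by 0.1 kcal/mol, which counts as about the same.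

Now the climb itself, method by method. With the saddle point and the minima on both sides kept as optimised at B3LYP-D3(BJ)/def2-SVP, the barrier in electronic energy above the minimum at the reactant end of the path in the gas phase comes to 8.9 kcal/mol at B3LYP-D3(BJ)/def2-SVP, 10.6 kcal/mol at M06-2X/6-311+G(d,p), 12.2 kcal/mol at PBE0-D3(BJ)/def2-SVP, 11.4 kcal/mol at PBE0-D3(BJ)/def2-TZVP and 10.4 kcal/mol at M06-2X/def2-TZVP. The blind forecast of 14.0 kcal/mol for the barrier in electronic energy above the minimum at the reactant end of the path at M06-2X/def2-TZVP//B3LYP-D3(BJ)/def2-SVP in the gas phase lies 3.6 kcal/mol over the calculated value.

Let us go to the geometry of the saddle point and take the two breaking bonds one at a time. The optimised structures have C3-N2 at 1.49 Å at the reactant end of the path and C3-N2 at 1.83 Å at the transition state. The forecast of 2.00 Å for C3-N2 is 0.17 Å longer than the calculated value.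

The other breaking bond starts with N5-C7 at 1.48 Å at the reactant end of the path and stands with N5-C7 at 1.78 Å at the transition state. The forecast of 1.94 Å for N5-C7 is 0.16 Å longer than the calculated value. Side by side, N5-C7 at the transition state, 1.78 Å, is shorter than C3-N2, 1.83 Å.

That leaves the look of the transition state, and for that we want bond orders. Bond orders are Wiberg bond orders in the IAO basis and charges are IAO charges, at B3LYP-D3(BJ)/def2-SVP. The two breaking bonds show a C3-N2 bond order of 0.54 at the transition state and an N5-C7 bond order of 0.59. Around them, the ring that remains has a C3-N4 bond order of 1.26, a C7-N6 bond order of 1.27 and an N6-N4 bond order of 1.54. The leaving pair has an N2-N5 bond order of 2.34.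

How far has each breaking bond come? C3-N2 has covered 43% of the way to its product bond order, and N5-C7 has covered 40% of the way to its product bond order. On average the two breaking bonds stand at 42% of their change in bond order. In the motion over the saddle, of the stretching of the two breaking bonds in the imaginary mode, C3-N2 makes up 49%. At the transition state, C3-N2 and N5-C7 are about equally far along.

The blind forecast that the transition state would be early does not hold: this is a central transition state.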